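`COC(C[CH:2]=[O+:3][BH-:1](C)C)OC`

Look first at the groups around the reacting atoms. Boron B1 carries two methyl groups and one hydrogen, H1, and it is bound to the oxygen O3. As drawn, O3 has a formal plus charge and B1 a formal minus charge. O3 is double-bonded to C2, which bears one hydrogen of its own and a methylene group. Beyond that methylene sits a carbon with two methoxy groups. The step as drawn is `COC(C[CH:2]=[O+:3][BH-:1](C)C)OC>>COC(C[CH2:2][O:3][B:1](C)C)OC`. As drawn, from left to right, this step is a hydride shift from boron to carbon in the Lewis adduct of a borane and a carbonyl compound. The drawing has the H1-C2 bond form and the B1-H1 bond break, while C2-O3 drops to a single bond. No formal charge remains on the right-hand side.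

The forecaster reasoned that boron on O3 should pull electron density out of the carbon-oxygen double bond and make C2 a good acceptor. It thought that H1 should be hydridic and close enough to migrate to C2 in one concerted move. It expected the main cost to be the partial loss of the carbon-oxygen pi bond before the new carbon-hydrogen bond is made. The methyl groups on boron were thought to make the hydride more available. For the whole step, the forecaster argued that a weak boron-hydrogen bond and a carbon-oxygen pi bond would be traded for a strong carbon-hydrogen bond. It expected the dative oxygen-boron link to become a full covalent bond with extra donation from oxygen into the empty boron orbital. It also expected the charge separation to vanish, and it judged the step to be strongly downhill.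

How high is the climb? Unless something else is named, an energy here is an electronic energy at ωB97M-V/def2-TZVP on geometries from B3LYP-D3(BJ)/def2-SVP in the gas phase, and a barrier is counted from the reactant at its lowest located minimum. The calculation finds a 12.0 kcal/mol barrier in electronic energy above the reactant at its lowest located minimum at ωB97M-V/def2-TZVP//B3LYP-D3(BJ)/def2-SVP in the gas phase for this step. The blind forecast of 10.0 kcal/mol for the barrier in electronic energy above the reactant at its lowest located minimum at ωB97M-V/def2-TZVP//B3LYP-D3(BJ)/def2-SVP in the gas phase lies 2.0 kcal/mol under the calculated value and counts as a hit.

Zero-point energy is the vibrational energy that a molecule keeps even at absolute zero. With that term in, the step has an 11.7 kcal/mol barrier in electronic energy with zero-point energy above the reactant at its lowest located minimum at ωB97M-V/def2-TZVP//B3LYP-D3(BJ)/def2-SVP in the gas phase. Going from electronic energy to electronic energy with zero-point energy at B3LYP-D3(BJ)/def2-SVP in the gas phase moves the barrier, counted from the reactant at its lowest located minimum, by 0.3 kcal/mol, which counts as about the same. Enthalpy is next, with an 11.4 kcal/mol barrier in enthalpy above the reactant at its lowest located minimum at ωB97M-V/def2-TZVP//B3LYP-D3(BJ)/def2-SVP in the gas phase. Going from electronic energy to enthalpy at B3LYP-D3(BJ)/def2-SVP in the gas phase moves the barrier, counted from the reactant at its lowest located minimum, by 0.6 kcal/mol, which counts as about the same. Free energy comes after that, with a 12.1 kcal/mol barrier in free energy (harmonic, 1 atm) above the reactant at its lowest located minimum at ωB97M-V/def2-TZVP//B3LYP-D3(BJ)/def2-SVP in the gas phase. Going from electronic energy to free energy (harmonic, 1 atm) at B3LYP-D3(BJ)/def2-SVP in the gas phase moves the barrier, counted from the reactant at its lowest located minimum, by 0.1 kcal/mol, which counts as about the same. A change of standard state brings a 12.1 kcal/mol barrier in free energy (harmonic, 1 M) above the reactant at its lowest located minimum at ωB97M-V/def2-TZVP//B3LYP-D3(BJ)/def2-SVP in the gas phase. The treatment of the low modes gives a 12.0 kcal/mol barrier in free energy (low modes after Grimme, 1 atm) above the reactant at its lowest located minimum at ωB97M-V/def2-TZVP//B3LYP-D3(BJ)/def2-SVP in the gas phase. Going from electronic energy to free energy (low modes after Grimme, 1 atm) at B3LYP-D3(BJ)/def2-SVP in the gas phase moves the barrier, counted from the reactant at its lowest located minimum, by 0.0 kcal/mol, which counts as about the same. With both changes in place, the step has a 12.0 kcal/mol barrier in free energy (low modes after Grimme, 1 M) above the reactant at its lowest located minimum at ωB97M-V/def2-TZVP//B3LYP-D3(BJ)/def2-SVP in the gas phase.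

Now for where the step leads. The path ends with a reaction energy in electronic energy between the minima at the two ends of the path at ωB97M-V/def2-TZVP//B3LYP-D3(BJ)/def2-SVP in the gas phase that comes to -46.0 kcal/mol. The geometry method gives a reaction energy in electronic energy between the minima at the two ends of the path at B3LYP-D3(BJ)/def2-SVP in the gas phase that comes to -46.0 kcal/mol. The step also shows a reaction energy in electronic energy between the separate, relaxed molecules of the two sides at ωB97M-V/def2-TZVP//B3LYP-D3(BJ)/def2-SVP in the gas phase that comes to -46.2 kcal/mol. The blind forecast of -35.0 kcal/mol for the reaction energy in electronic energy between the separate, relaxed molecules of the two sides at ωB97M-V/def2-TZVP//B3LYP-D3(BJ)/def2-SVP in the gas phase lies 11.2 kcal/mol over the calculated value.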